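Question: how many numbers can be quoted as the barrier of this one saddle point, and what does each of them count?

The diazo compound `CC[CH:9]=[N+:6]=[N-:5]` has an ethyl group and one hydrogen on C9; C9 is bonded to N6, the central nitrogen with the formal positive charge, and N6 to N5, the terminal nitrogen with the formal negative charge. The alkyne `CCC[C:1]#[C:8]C` has a propyl group on C1 and a methyl group on C8. The product is `CCC[C:1]1=[C:8](C)[C@@H:9](CC)[N:6]=[N:5]1`.

The step drawn here, read from left to right, is a 1,3-dipolar cycloaddition of a diazo compound to an alkyne.

C9, with its ethyl group, bonds to the methyl-bearing C8, and N5 bonds to the propyl-bearing C1. C9-C8 and N5-C1 are the two new bonds, so a ring of five atoms closes. C9-N6 drops to a single bond, and C8-C1 drops to a double bond.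

How high is this step, in which energy and counted from where? How far does that number move when the level of theory changes on the same geometries? How far does it move in a continuum solvent?

The first question needs a convention: unless something else is named, an energy here is an electronic energy at ωB97M-V/def2-TZVP on geometries from B3LYP-D3(BJ)/def2-SVP in the gas phase and a barrier is counted from the separated molecules. On that convention the calculation gives a 17.4 kcal/mol barrier in electronic energy above the separated molecules at ωB97M-V/def2-TZVP//B3LYP-D3(BJ)/def2-SVP in the gas phase.

Now the level of theory. With the saddle point and the minima on both sides kept as optimised at B3LYP-D3(BJ)/def2-SVP, the barrier in electronic energy above the separated molecules in the gas phase comes to 14.3 kcal/mol at B3LYP-D3(BJ)/def2-SVP, 12.7 kcal/mol at B3LYP-D3(BJ)/6-31G(d), 16.4 kcal/mol at B3LYP-D3(BJ)/def2-TZVP, 17.4 kcal/mol at M06-2X/6-311+G(d,p) and 17.4 kcal/mol at ωB97M-V/def2-TZVP.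

Each shift can also be read against the level of the geometries themselves. Staying with the same functional, going from B3LYP-D3(BJ)/def2-SVP to B3LYP-D3(BJ)/6-31G(d)//B3LYP-D3(BJ)/def2-SVP, in electronic energy in the gas phase, lowers the barrier, counted from the separated molecules, by 1.6 kcal/mol, and going from B3LYP-D3(BJ)/def2-SVP to B3LYP-D3(BJ)/def2-TZVP//B3LYP-D3(BJ)/def2-SVP, in electronic energy in the gas phase, raises the barrier, counted from the separated molecules, by 2.1 kcal/mol. With a change of functional as well, going from B3LYP-D3(BJ)/def2-SVP to M06-2X/6-311+G(d,p)//B3LYP-D3(BJ)/def2-SVP, in electronic energy in the gas phase, raises the barrier, counted from the separated molecules, by 3.1 kcal/mol.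

Last comes the medium, with two solvents and two continuum models for each. For the first solvent, going from the gas phase to a conductor-like polarizable continuum model of acetonitrile at B3LYP-D3(BJ)/def2-SVP, in electronic energy, raises the barrier, counted from the separated molecules, by 1.2 kcal/mol, and going from the gas phase to the SMD (solvation model based on density) continuum model of acetonitrile at B3LYP-D3(BJ)/def2-SVP, in electronic energy, raises the barrier, counted from the separated molecules, by 1.1 kcal/mol. For the second solvent, going from the gas phase to a conductor-like polarizable continuum model of toluene at B3LYP-D3(BJ)/def2-SVP, in electronic energy, moves the barrier, counted from the separated molecules, by 0.7 kcal/mol: the two values count as about the same. Next, going from the gas phase to the SMD (solvation model based on density) continuum model of toluene at B3LYP-D3(BJ)/def2-SVP, in electronic energy, moves the barrier, counted from the separated molecules, by 1.0 kcal/mol: the two values count as about the same.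

Where does the step lead? The path ends with a -48.5 kcal/mol reaction energy in electronic energy between the minima at the two ends of the path at B3LYP-D3(BJ)/def2-SVP in the gas phase. The step delivers a -52.8 kcal/mol reaction energy in electronic energy between the minima at the two ends of the path at ωB97M-V/def2-TZVP//B3LYP-D3(BJ)/def2-SVP in the gas phase.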